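Student: What happens, bond by bond, when this azomethine ylide meets this alkyne?

Tutor: Let us start at the reactant end of the path and write the whole change down once: `C/[N+:4]([CH2-:6])=[CH:9]/C.C1COC(C[C:8]#[CH:2])O1>>C[N:4]1[CH2:6][CH:2]=[C:8](CC2OCCO2)[C@H:9]1C`. Take the left side atom by atom. In the ylide, N4 carries a methyl group and is joined to two further carbons. C9 is double-bonded to N4 and bears a methyl group and one hydrogen. C6 is a methylene end, held to N4 by a single bond. As drawn, N4 bears the plus sign and C6 the minus sign. In the alkyne, C2 and C8 share the triple bond. C2 is the terminal carbon and keeps its hydrogen. C8 bears a methylene group that leads to the side chain's ring. That ring holds three carbons and two oxygens, and its bonds are drawn alike on both sides of the arrow.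

Now read the right side. N4, C6, C2, C8 and C9 stand in one ring there, and the side chain is still on C8. Two bonds must form to make this ring: C9-C8 closes one link and C6-C2 closes the other. C9-N4 drops to a single bond. C8-C2 is triple on the left and double on the right, so the alkyne carbons stay joined to each other.

The step drawn here, read from left to right, is a 1,3-dipolar cycloaddition of an azomethine ylide to an alkyne.

Two conventions hold for everything that comes. Here the level is B3LYP-D3(BJ)/def2-SVP in the gas phase, energies are told in electronic energy and a barrier is measured from the complex of the two partners, save where something else is named. Charges are IAO charges and bond orders are Wiberg bond orders in the IAO basis.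

Begin with the atoms of the two new bonds, C9 facing C8 and C6 facing C2. 25% of the way along the stretch of the path in which the bonds change, the electronic energy at B3LYP-D3(BJ)/def2-SVP in the gas phase lies 7.3 kcal/mol above the complex of the two partners; C9-C8 measures 2.64 Å (bond order 0.16), C6-C2 measures 2.47 Å (0.20).

Where does the transition state lie? The transition state is reached at 30% of the stretch of the path in which the bonds change.

How high does the path climb to reach it? The calculation gives a 7.4 kcal/mol barrier at B3LYP-D3(BJ)/def2-SVP in the gas phase, in electronic energy, above the complex of the two partners. Beside it stands an 8.5 kcal/mol barrier at ωB97M-V/def2-TZVP//B3LYP-D3(BJ)/def2-SVP in the gas phase, in electronic energy, above the complex of the two partners.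

How far have the two forming bonds changed at the transition state? At the transition state the two forming bonds stand, on average, at 22% of their change in bond order; under 40% counts as early and over 60% as late, so it is early; the per cent of the stretch measures something else, the place on the way. The path has a single stage.

Look once more at the distances C9-C8 and C6-C2. 98% of the way along the stretch of the path in which the bonds change, the electronic energy at B3LYP-D3(BJ)/def2-SVP in the gas phase lies 59.4 kcal/mol below the complex of the two partners; C9-C8 measures 1.67 Å (bond order 0.92), C6-C2 measures 1.57 Å (0.98). From the point at 98% of that stretch the energy has 15.8 kcal/mol yet to fall to the minimum at the product end of the path. The calculation ends with a reaction energy of -75.2 kcal/mol at B3LYP-D3(BJ)/def2-SVP in the gas phase, in electronic energy, between the minima at the two ends of the path.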